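The methylsulfonyl member: `[CH2:5]=[O+:6][O-:3].CS(=O)(=O)[C:1](C)=[CH2:4]>>CS(=O)(=O)[C:1]1(C)[CH2:5][O:6][O:3][CH2:4]1`

The dimethylcarbamoyl member: `[CH2:5]=[O+:6][O-:3].CN(C)C(=O)[C:1](C)=[CH2:4]>>CN(C)C(=O)[C:1]1(C)[CH2:5][O:6][O:3][CH2:4]1`

The two reactions shown share their class: either one, taken from left to right as drawn, is a 1,3-dipolar cycloaddition of a carbonyl oxide to an alkene.

Same in both members: the left-hand side has the carbonyl oxide `[CH2:5]=[O+:6][O-:3]`, with a methylene carbon C5 double-bonded to O6, which bears the positive charge, and O6 single-bonded to O3, which bears the negative charge. Its partner is in each case a disubstituted alkene: C4 is the methylene end of the double bond C1-C4, and C1 carries a methyl group and the group that varies. The right-hand side is one neutral molecule in each member, a five-membered ring running C1, C5, O6, O3, C4 and back to C1. Two bonds form: C5-C1 and O3-C4. Nothing is gone outright as drawn, but C5-O6 drops to a single bond and C1-C4 drops to a single bond. The one change between the members is the group on C1: the methylsulfonyl member has a methylsulfonyl group there, bonded through its sulfur, and the dimethylcarbamoyl member has a dimethylcarbamoyl group, bonded through its carbonyl carbon. On the left that group stands directly on the alkene carbon C1, an atom whose bonds change; on the right it stands on the same atom, now a ring carbon bonded to C5 and C4.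

Neither the kind of energy nor the medium changes: each number is an electronic reaction energy in the gas phase; which member has the lower, that is the more negative, reaction energy is said only for differences above 1.0 kcal/mol; a reaction energy is, for both members, the difference between the separate, relaxed molecules of the two sides, left-hand side subtracted from right-hand side; the same structures, those optimised at B3LYP-D3(BJ)/def2-SVP, are used at both levels.

The reaction energies at B3LYP/def2-SVP are -62.4 kcal/mol (the methylsulfonyl member) and -58.0 kcal/mol (the dimethylcarbamoyl member): the methylsulfonyl member is lower in reaction energy by 4.4 kcal/mol.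

The methylsulfonyl member has a reaction energy of -69.1 kcal/mol at B3LYP-D3(BJ)/def2-SVP, the dimethylcarbamoyl member one of -64.1 kcal/mol; the methylsulfonyl member's reaction energy is the lower of the two, by 5.0 kcal/mol.

On paper, the dimethylcarbamoyl member's reaction forwards and the methylsulfonyl member's backwards add up to an exchange, whose energy is the dimethylcarbamoyl member's reaction energy less the methylsulfonyl member's.

From B3LYP/def2-SVP to B3LYP-D3(BJ)/def2-SVP, -6.7 kcal/mol is the shift of the methylsulfonyl member's reaction energy and -6.1 kcal/mol that of the dimethylcarbamoyl member's; the difference was +4.4 kcal/mol and becomes +5.0 kcal/mol: a change of 0.6 kcal/mol.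

The count for this class covers 196 pairs built from 175 reactions: the median shift of a reaction energy is 5.0 kcal/mol in size, the median change of a difference 0.3 kcal/mol; eight in ten differences change by 0.7 kcal/mol or less; a lower member is named at B3LYP/def2-SVP in 127 pairs; at B3LYP-D3(BJ)/def2-SVP that member stays lower in 123, gives way in none, and the call is too close in 4; this pair is part of that count.

For one more pair from the class, take the difference at B3LYP-D3(BJ)/def2-SVP to be its value at B3LYP/def2-SVP: within 0.7 kcal/mol of that value eight times out of ten; the ranking is kept in 123 of 127 ranked pairs; one reaction energy alone shifts by 5.0 kcal/mol in the median, at least double the 0.3 kcal/mol of a difference; the accuracy of either level is not what these counts test.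

In this pair the difference changes by 0.6 kcal/mol, within the rule's 0.7 kcal/mol; and the methylsulfonyl member keeps the lower reaction energy from B3LYP/def2-SVP to B3LYP-D3(BJ)/def2-SVP.

How often such an estimate holds was counted on some computed cases of the class; for further cases it may hold less often.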